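Notes to self on `C[CH:6]=[O:8].C=[C:4]=[CH:7][CH2:5]N>>C=[C:4]([CH:6](C)[OH:8])/[CH:7]=[CH:5]\N`. Start with what sits where. The aldehyde `C[CH:6]=[O:8]` carries a methyl group on its carbonyl carbon C6, and O8 is the carbonyl oxygen. The other partner, `C=[C:4]=[CH:7][CH2:5]N`, is an allene. C4 is its central carbon, with a terminal methylene end on one side and C7 on the other. C7 is joined to C5, and C5 bears the amino group and the hydrogen H5.

Now the bonds. C6-C4 forms, O8-H5 forms, and C5-H5 breaks. As drawn, C4-C7 drops to a single bond, C7-C5 rises to a double bond, and C6-O8 drops to a single bond. The atoms C4, C7, C5, H5, O8 and C6 make up the ring of six atoms at the transition state. The product `C=[C:4](/[CH:7]=[CH:5]\N)[CH:6](C)[OH:8]` has the new alcohol carbon on C4 and the amino group on the C7-C5 double bond.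

What would one expect from the structures alone? The forecaster reasoned that the amino group on C5 should help the ene partner as the bond to H5 loosens. It thought that the aldehyde with only a methyl group would be a middling partner. The forecaster argued that going from a cumulated system to a conjugated diene should repay part of the cost. It reasoned that breaking a bond to hydrogen while giving up the carbonyl double bond would still be expensive, and that the amino group and the conjugation should trim the barrier somewhat. On sequence, the forecaster pictured the carbon of the allene reaching the carbonyl carbon first, with the hydrogen expected to move only once the oxygen had picked up negative charge. It expected one continuous path with no intermediate, and a saddle point that would sit midway between the two ends.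

Conventions before any numbers: what follows is electronic energy at B3LYP-D3(BJ)/def2-SVP in the gas phase wherever nothing else is named, with each barrier counted from the complex of the two partners. Also, by bond order is meant the Wiberg bond order in the IAO basis, by charge the IAO charge.

Walk the path from the reactant end. At the start of the stretch the thing to look at is how far apart C6 and C4 stand, and where H5 sits between C5 and O8: at 1% of the stretch of the path in which the bonds change the electronic energy at B3LYP-D3(BJ)/def2-SVP in the gas phase is 12.6 kcal/mol above the complex of the two partners, with C6-C4 at 2.55 Å (bond order 0.06), O8-H5 at 1.91 Å (0.04), C5-H5 at 1.11 Å (0.87).

Next, where is the top? In the calculation, the transition state lies at 41% of the stretch of the path in which the bonds change. The climb comes out as a barrier in electronic energy above the complex of the two partners at B3LYP-D3(BJ)/def2-SVP in the gas phase that comes to 28.6 kcal/mol. On the same geometry the second level gives a barrier in electronic energy above the complex of the two partners at ωB97M-V/def2-TZVP//B3LYP-D3(BJ)/def2-SVP in the gas phase that comes to 35.3 kcal/mol. On the height, the blind forecast of 27.0 kcal/mol for the barrier in electronic energy above the complex of the two partners at B3LYP-D3(BJ)/def2-SVP in the gas phase was 1.6 kcal/mol too low, which counts as a hit.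

The blind forecast that the transition state would be central does not hold: judged by how far the bond changes have come, the transition state is early.

Just past the top, check again on which side H5 now sits and what the new carbon-carbon contact looks like: at 49% of the stretch of the path in which the bonds change the electronic energy at B3LYP-D3(BJ)/def2-SVP in the gas phase is 23.9 kcal/mol above the complex of the two partners, with C6-C4 at 2.10 Å (bond order 0.55), O8-H5 at 1.14 Å (0.56), C5-H5 at 1.47 Å (0.28).

Do the three bonds change one by one? The midpoints are what there is to go on: C5-H5 reaches half of its change at 43% of the stretch of the path in which the bonds change, O8-H5 reaches half of its change at 45% of that stretch, and C6-C4 reaches half of its change at 46% of that stretch. As to the sequence, the blind forecast that C6-C4 would change before C5-H5 along the path stays open: the calculation does not settle it.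

For the shape of the path, the forecast that the path would run in one stage holds: the path has a single stage.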